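`C[S:4]CC1OCCO1.C[CH2:1][Br:3]`

Start with what is drawn, and trust nothing beyond it. S4 in `CSCC1OCCO1` carries a methyl group and a methylene group. That methylene hangs on a ring of five atoms, two of them oxygen, and both oxygens are bonded to the ring carbon that bears it. C1 in `C[CH2:1][Br:3]` carries a methyl group, two hydrogens and Br3. The step as drawn is `C[S:4]CC1OCCO1.C[CH2:1][Br:3]>>C[S@+:4](CC1OCCO1)[CH2:1]C.[Br-:3]`. S4-C1 forms, C1-Br3 breaks, and the bromine leaves as bromide. The step drawn here, read from left to right, is a bimolecular alkylation of a sulfide by an alkyl halide to a sulfonium salt.

What may be claimed from these structures alone? One would expect S4 to attack C1 from the side opposite Br3. The forecaster reasoned that C1 should be open to that attack. The forecaster thought bromide should be a good leaving group. The forecaster argued that the two ring oxygens should make S4 slightly less nucleophilic than the sulfur of a plain sulfide. It expected a barrier typical of an uncharged sulfide displacing bromide from a primary carbon. The forecaster expected a single transition state with no intermediate. It pictured the two bonds changing together. The forecaster expected the transition state to be central.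

Each of those claims needs a test, and a test needs terms. Which energies are meant? Unless something else is named, an energy here is an electronic energy at B3LYP-D3(BJ)/ma-def2-SVP (with p functions on hydrogen) in a conductor-like polarizable continuum model of acetonitrile, and a barrier is counted from the complex of the two partners; the geometries were optimised in that medium too. And which bond orders? By bond order is meant the Wiberg bond order in the IAO basis, by charge the IAO charge.

How far from C1 do S4 and Br3 stand at the opening of the stretch, and what does that position cost? 3% into the stretch of the path in which the bonds change, the electronic energy at B3LYP-D3(BJ)/ma-def2-SVP (with p functions on hydrogen) in a conductor-like polarizable continuum model of acetonitrile stands at 5.4 kcal/mol above the complex of the two partners; S4-C1 is 2.97 Å long (bond order 0.04), C1-Br3 is 2.13 Å long (0.87).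

Where, along the stretch in which S4-C1 forms and C1-Br3 breaks, does the transition state lie? The transition state comes at 48% of the stretch of the path in which the bonds change. The blind forecast that the transition state would be central holds: the two forming and breaking bonds have made 48% of their change in bond order at the transition state, on average: by that measure (under 40% early, over 60% late) it is central; where it lies on the way, in per cent of the stretch, is another measure.

And S4-C1 and C1-Br3 at the very middle of the stretch: how long are they now, and how strong? 50% into the stretch of the path in which the bonds change, the electronic energy at B3LYP-D3(BJ)/ma-def2-SVP (with p functions on hydrogen) in a conductor-like polarizable continuum model of acetonitrile stands at 15.4 kcal/mol above the complex of the two partners; S4-C1 is 2.49 Å long (bond order 0.40), C1-Br3 is 2.59 Å long (0.41). At 50% of that stretch the path is not yet at its end: the energy there lies 25.4 kcal/mol above the minimum at the product end of the path. The calculation gives a -10.0 kcal/mol reaction energy in electronic energy between the minima at the two ends of the path at B3LYP-D3(BJ)/ma-def2-SVP (with p functions on hydrogen) in a conductor-like polarizable continuum model of acetonitrile.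

How high is the climb, measured twice over? One answer is a barrier in electronic energy above the complex of the two partners at ωB97M-V/def2-TZVP//B3LYP-D3(BJ)/ma-def2-SVP (with p functions on hydrogen) in a conductor-like polarizable continuum model of acetonitrile that comes to 21.0 kcal/mol. The path's own answer is a barrier in electronic energy above the complex of the two partners at B3LYP-D3(BJ)/ma-def2-SVP (with p functions on hydrogen) in a conductor-like polarizable continuum model of acetonitrile that comes to 15.4 kcal/mol. The blind forecast of 22.0 kcal/mol for the barrier in electronic energy above the complex of the two partners at B3LYP-D3(BJ)/ma-def2-SVP (with p functions on hydrogen) in a conductor-like polarizable continuum model of acetonitrile was 6.6 kcal/mol too high.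

How many stages does the path run through? The blind forecast that the path would run in one stage holds: the path runs in one stage.

Now the sequence. The forecast that the two bonds would change together along the path has the numbers leaning against it: the changes in bond order up to the middle of the stretch put the breaking of C1-Br3 ahead, though not by enough on every measure for a firm call.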